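Two reactions to keep side by side. The ethyl member: `CC[C:8]1=[CH:6][CH:4]=[CH:2]C1.FC(F)[CH:3]=[O:7]>>CC[C@:8]12C[C@H:2]([CH:4]=[CH:6]1)[O:7][C@@H:3]2C(F)F`. The methoxy member: `CO[C:8]1=[CH:6][CH:4]=[CH:2]C1.FC(F)[CH:3]=[O:7]>>CO[C@@:8]12C[C@@H:2]([CH:4]=[CH:6]1)[O:7][C@H:3]2C(F)F`. The partner is the same in both, an aldehyde with C3 doubly bonded to O7 and a difluoromethyl group on C3. On the other side stands a five-membered ring in which C8, C6, C4 and C2 make up the diene and a ring methylene joins C2 and C8. The one thing that differs is the group on C8: ethyl in one member, methoxy in the other. Two bonds form, C8-C3 and C2-O7, and the changed group therefore stands right on a carbon that gains a bond. From the drawings, C3-O7 drops to a single bond, C8-C6 and C4-C2 drop to single bonds, and C6-C4 rises to a double bond.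

The forecaster reasoned that C8 would have to supply the electrons for the attack on C3. The forecaster expected an ethyl group to leave good density on C8. Methoxy should be the stronger donor overall, but the forecaster reasoned that its oxygen would push density mainly to the remote terminus C2. The forecaster argued as well that the inductive pull of the oxygen would drain C8 directly. The forecaster judged that this mismatch would outweigh the raised donor level, and it expected the methoxy member to have the higher barrier. The forecaster guessed a figure for that gap as well.

Unless the sentence names something else, read every energy as electronic energy at ωB97M-V/def2-TZVP on geometries from B3LYP-D3(BJ)/def2-SVP in the gas phase and every barrier as measured from the separated molecules. On the order of the two barriers, the blind forecast that the ethyl member would have the lower barrier holds: the barrier in electronic energy above the separated molecules at ωB97M-V/def2-TZVP//B3LYP-D3(BJ)/def2-SVP in the gas phase for the ethyl member, 12.9 kcal/mol, is lower than that for the methoxy member, 15.6 kcal/mol. The blind forecast of 1.5 kcal/mol for the gap by which the ethyl member would lie below the other, both barriers taken in electronic energy above the separated molecules at ωB97M-V/def2-TZVP//B3LYP-D3(BJ)/def2-SVP in the gas phase, came out 1.2 kcal/mol too small, which counts as a hit. Going from ethyl to methoxy on C8, the barrier in electronic energy above the separated molecules at ωB97M-V/def2-TZVP//B3LYP-D3(BJ)/def2-SVP in the gas phase of the methoxy member lies 2.7 kcal/mol above that of the ethyl member.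

Now the transition states, one bond at a time. The group sits on C8. The bond to ask about next is C8-C3. By bond order is meant the Wiberg bond order in the IAO basis, at B3LYP-D3(BJ)/def2-SVP. The two members are about the same in the C8-C3 distance, the mean share of their change in bond order that the two forming bonds have made and the synchronicity, all at the transition state. The ethyl saddle point has C8-C3 at 1.99 Å and C2-O7 at 2.07 Å at the transition state of the ethyl member, and the methoxy one has C8-C3 at 1.97 Å and C2-O7 at 2.02 Å at the transition state of the methoxy member. Then the other new bond, at the far terminus of the diene: C2-O7 at the transition state of the methoxy member, 2.02 Å, is shorter than that bond at the transition state of the ethyl member, 2.07 Å. As for where each saddle point sits on the path, the transition state is central in both members.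

At the product end of the step, the reaction energy in electronic energy between the separate, relaxed molecules of the two sides at ωB97M-V/def2-TZVP//B3LYP-D3(BJ)/def2-SVP in the gas phase for the methoxy member, -13.7 kcal/mol, is higher than that for the ethyl member, -18.6 kcal/mol. Back to the barriers for one closing check, the barrier in electronic energy above the separated molecules at B3LYP-D3(BJ)/def2-SVP in the gas phase for the methoxy member, 10.9 kcal/mol, is higher than that for the ethyl member, 8.5 kcal/mol.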